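The bonds to make in `Fc1ccc([N:2]=[N+:7]=[N-:3])cc1.CO[C:4]#[C:1]C>>CO[c:4]1[n:3][n:7][n:2](-c2ccc(F)cc2)[c:1]1C` are N2-C1 and N3-C4, and no bond breaks outright. As drawn, from left to right, this step is a 1,3-dipolar cycloaddition of an azide to an alkyne. Azide partner, `[N-:3]=[N+:7]=[N:2]c1ccc(F)cc1`: a benzene ring with fluorine on one carbon and, on the carbon opposite, the azide group, attached through N2. The three nitrogens run N2, N7, N3, joined by two double bonds as drawn, with a formal plus on N7 and a formal minus on the terminal N3, which bears nothing else. The other partner, `C[C:1]#[C:4]OC`, is a short alkyne with C1 and C4 joined by the triple bond. C4 carries a methoxy group through its oxygen, C1 carries a methyl group, and neither alkyne carbon has a hydrogen. The two ends of the alkyne differ, and the drawing pairs them in one particular way: the methyl-bearing C1 goes to N2, the nitrogen holding the fluorophenyl ring, and the methoxy-bearing C4 goes to the terminal N3. N7 takes no new partner. The product, `CO[c:4]1[n:3][n:7][n:2](-c2ccc(F)cc2)[c:1]1C`, is a triazole: C1-C4, N2-N7 and N7-N3 are now bonds of a new five-membered ring of two carbons and three nitrogens, the formal charges are gone, N2 bears the fluorophenyl ring, C1 the methyl group and C4 the methoxy group. On geometries from B3LYP-D3(BJ)/def2-SVP throughout: electronic energies in the gas phase, with barriers from the complex of the two partners. At B3LYP-D3(BJ)/def2-SVP this step's barrier is 23.6 kcal/mol, at ωB97M-V/def2-TZVP 28.3 kcal/mol: a move by +4.7 kcal/mol. The moves of 93 steps computed alike in its class have the median +3.9 kcal/mol; eight of ten are found in the span from +3.0 kcal/mol to +5.0 kcal/mol: this step lies inside that span. For a next step computed alike expect the barrier at ωB97M-V/def2-TZVP within 1.1 kcal/mol of its barrier at B3LYP-D3(BJ)/def2-SVP plus the class's median: the sum lay that near in eight of ten or more of the steps counted. With no median added, this step's two barriers, 23.6 kcal/mol and 28.3 kcal/mol, are 4.7 kcal/mol apart; once the median is added the distance is 0.8 kcal/mol (the sum: 27.5 kcal/mol): within the allowance. This step belongs to the 93 steps counted.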